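What sits on the reacting atoms? In the diene `[CH2:9]=[CH:8]/[CH:4]=[CH:1]/Br` the bromine stands on C1, one terminus, and C9 is a plain methylene end. In the quinone `O=C1C=CC(=O)[C:6](Cl)=[CH:7]1` the reacting double bond is C6-C7, with the chlorine on C6, a hydrogen on C7, and a carbonyl group next to each of the two.

Which bonds must change? C9-C6 forms and C1-C7 forms. C9-C8, C4-C1 and C6-C7 each drop to a single bond, while C8-C4 rises to a double bond. The reacting atoms make a ring of six at the endo transition state, and the product is `O=C1C=CC(=O)[C@]2(Cl)CC=C[C@H](Br)[C@H]12`.

How high would the climb be, judged from the structures alone? The forecaster reasoned that the two carbonyl groups and the chlorine pull electron density out of the quinone's double bond. It reasoned that this should bring the barrier below that of an unactivated cycloaddition. The halogens and the quaternary centre built at C6 were expected to push it back up somewhat.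

How much energy would be set free? The forecaster argued that trading two pi bonds for two sigma bonds should release energy strongly. It thought that the loss of one conjugated enone and the cis-fused product with its quaternary halogenated carbon would trim that gain.

A convention comes before any energy: what follows is electronic energy at ωB97M-V/def2-TZVP on geometries from B3LYP-D3(BJ)/def2-SVP in the gas phase wherever nothing else is named, with each barrier counted from the separated molecules. For this saddle point the calculation gives a barrier of 16.3 kcal/mol in electronic energy above the separated molecules at ωB97M-V/def2-TZVP//B3LYP-D3(BJ)/def2-SVP in the gas phase. On the height of the climb, the blind forecast of 15.0 kcal/mol for the barrier in electronic energy above the separated molecules at ωB97M-V/def2-TZVP//B3LYP-D3(BJ)/def2-SVP in the gas phase was 1.3 kcal/mol too low, which counts as a hit. The blind forecast of -26.0 kcal/mol for the reaction energy in electronic energy between the separate, relaxed molecules of the two sides at ωB97M-V/def2-TZVP//B3LYP-D3(BJ)/def2-SVP in the gas phase was 18.1 kcal/mol too high.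

From where else can the count start? The two partners form a complex, and from it the same saddle point stands at a barrier of 19.4 kcal/mol in electronic energy above the complex of the two partners at ωB97M-V/def2-TZVP//B3LYP-D3(BJ)/def2-SVP in the gas phase.

What do other levels make of the same geometries? Set side by side, the barrier in electronic energy above the separated molecules in the gas phase, always with the saddle point and the minima on both sides as optimised at B3LYP-D3(BJ)/def2-SVP, comes to 9.2 kcal/mol at B3LYP-D3(BJ)/def2-SVP, 13.9 kcal/mol at B3LYP-D3(BJ)/def2-TZVP, 6.9 kcal/mol at PBE0-D3(BJ)/def2-SVP and 16.3 kcal/mol at ωB97M-V/def2-TZVP. With the basis set changed, in electronic energy in the gas phase, the change from B3LYP-D3(BJ)/def2-SVP to B3LYP-D3(BJ)/def2-TZVP//B3LYP-D3(BJ)/def2-SVP raises the barrier, counted from the separated molecules, by 4.7 kcal/mol. With the functional changed, in electronic energy in the gas phase, the change from B3LYP-D3(BJ)/def2-SVP to PBE0-D3(BJ)/def2-SVP//B3LYP-D3(BJ)/def2-SVP lowers the barrier, counted from the separated molecules, by 2.3 kcal/mol.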